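Question: which bonds change in the step `C[C:5]1(CO)[CH2:6][O:7][CH2:9]1>>C[C:5](CO)=[CH2:9].[O:7]=[CH2:6]`, and how is its barrier corrected from one kind of energy to the other? The steps classed with this one are steps that start from one molecule, taken from two public data sets and computed anew; they share one pattern of bonds with it: a carbon-carbon bond breaks, a carbon-oxygen bond breaks, a carbon-carbon single bond becomes a double bond and a carbon-oxygen single bond becomes a double bond. In the steps of one class the same bonds change and the same ones share an atom; the members have at most 9 non-hydrogen atoms.

C5 is a quaternary carbon: it carries a methyl group and a hydroxymethyl group and is bonded to two ring methylene carbons, C6 and C9. Each of these methylene carbons bears two hydrogens and is bonded to the ring oxygen O7. The reactant `C[C:5]1(CO)[CH2:6][O:7][CH2:9]1` is an oxetane, a saturated ring of four atoms with one oxygen, made up of C5, C6, O7 and C9. Its hydroxyl group stands on the carbon of the hydroxymethyl group and carries no label. The molecule is neutral, and the drawing has no multiple bond anywhere.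

The step turns this one molecule into two. C5-C6 breaks and C9-O7 breaks; these two ring bonds share no atom. C5-C9 rises to a double bond and C6-O7 rises to a double bond. At the saddle point the reacting atoms form a ring of four atoms. One product, `[CH2:9]=[C:5](C)CO`, is an allylic alcohol whose new double bond joins C5 to the methylene end C9. The other, `[CH2:6]=[O:7]`, is formaldehyde, in which C6 bears its two hydrogens and a new double bond to O7.

B3LYP-D3(BJ)/def2-SVP for energies, geometries and harmonic frequencies alike, an ideal gas at 298.15 K and 1 atm; in this class one molecule passes through the saddle point, and barriers count from the minimum at the reactant end of the path. The Gibbs free energy of activation is the electronic barrier plus the changes in zero-point energy and thermal enthalpy, plus the entropy term, which is minus the temperature times the change in entropy. A correction of -4.4 kcal/mol leads from this step's barrier of 69.2 kcal/mol in electronic energy to 64.8 kcal/mol in free energy. The entropy term alone comes to -1.0 kcal/mol: a single molecule keeps its translation and nearly all its rotation on the way to the saddle point. 90 steps of the class are counted: their median correction is -3.5 kcal/mol, and four of five run from -4.6 kcal/mol to -2.7 kcal/mol; this step's correction lies inside that range. For a further step of the class: its electronic barrier less 3.5 kcal/mol, margin 1.1 kcal/mol: enough in at least four of five counted steps. 69.2 kcal/mol less 3.5 kcal/mol leaves 65.7 kcal/mol; computed: 64.8 kcal/mol; the gap, 0.9 kcal/mol, lies inside the margin.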